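Notes to self, the step as drawn: `CC(C)[N:1]=[N+:9]=[N-:4].COC[C:3]#[N:8]>>COC[c:3]1[n:1](C(C)C)[n:9][n:4][n:8]1`. An isopropyl group sits on N1, the substituted end of the azide, and a methoxymethyl group sits on C3, the carbon of the cyano group. As drawn, from left to right, this step is a 1,3-dipolar cycloaddition of an organic azide to a cyano group. The azide is a chain of three nitrogens, N1, N9 and N4, with a formal plus charge on N9 and a formal minus charge on N4. N1 is double-bonded to N9. The other partner is a nitrile: an ether oxygen is linked through a methylene group to C3, and C3-N8 is a triple bond. Two bonds form: N1-C3 joins the substituted nitrogen of the azide to the nitrile carbon, and N4-N8 joins the terminal nitrogen of the azide to the nitrile nitrogen. The product is a tetrazole, a five-membered ring of C3 and four nitrogens, and it carries no formal charges. In it N1 bears the isopropyl group as well as its new bond to C3, and N8 is bonded to C3 and N4. Gas phase, electronic energies, barriers from the separated molecules; the geometries come from B3LYP-D3(BJ)/def2-SVP. The barrier of this step: 16.1 kcal/mol at B3LYP-D3(BJ)/def2-SVP; 21.8 kcal/mol at B3LYP-D3(BJ)/def2-TZVP; the move, +5.7 kcal/mol. That move has a median of +5.4 kcal/mol in its class (31 steps computed alike) and runs from +4.5 kcal/mol to +7.5 kcal/mol in eight of ten: this step lies inside that span. Take what B3LYP-D3(BJ)/def2-SVP gives for the barrier of a next step computed alike, add the class's median, and the result estimates the B3LYP-D3(BJ)/def2-TZVP barrier within an allowance of 2.1 kcal/mol: for eight of ten or more of the counted steps the allowance was enough. Left as it stands, this step's 16.1 kcal/mol at B3LYP-D3(BJ)/def2-SVP lies 5.7 kcal/mol from its barrier at B3LYP-D3(BJ)/def2-TZVP; the sum with the median is 21.5 kcal/mol, 0.3 kcal/mol the distance left: within the allowance. This step does not belong to the 31 steps counted.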